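Read the drawing for the groups at the reacting atoms: `[BH3-:1][NH3+:3].N#Cc1ccc([C:9](C(F)F)=[O:4])cc1>>[BH2:1][NH2:3].N#Cc1ccc([C@@H:9](C(F)F)[OH:4])cc1`. The carbonyl carbon C9 carries a difluoromethyl group and a benzene ring, and that ring has a cyano group para to C9. The step drawn here, read from left to right, is a transfer of two hydrogens from an amine borane to a carbonyl group.

The hydrogens come from `[BH3-:1][NH3+:3]`, in which boron B1 is joined to nitrogen N3, with three hydrogens on each of these two atoms. The drawing puts a formal negative charge on B1 and a formal positive charge on N3. Of those hydrogens, H1 stands on B1 and H3 stands on N3. The other partner is the ketone `N#Cc1ccc([C:9](=[O:4])C(F)F)cc1`. Its C9 bears no hydrogen as drawn, and its oxygen O4 is bonded to C9 alone. The carbon of the difluoromethyl group carries one hydrogen of its own, and that hydrogen stays where it is.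

Each of the two travelling hydrogens goes to a different end of the carbonyl group. On the boron side, B1-H1 breaks and H1-C9 forms. On the nitrogen side, H3-N3 breaks and H3-O4 forms. C9-O4 drops to a single bond. The cyano group, the benzene ring and the two fluorines are the same on both sides of the arrow.

What is new on the right is an alcohol, `N#Cc1ccc([C@H:9]([OH:4])C(F)F)cc1`: C9 now bears the former H1 and is drawn with one defined configuration, and O4 bears the former H3. The other product is `[BH2:1][NH2:3]`, with two hydrogens on B1, two on N3 and no formal charges as drawn.

The geometries come from B3LYP-D3(BJ)/def2-SVP; the barriers, electronic energies in the gas phase, count from the complex of the two partners. From the separated molecules this step's barrier at M06-2X/def2-TZVP reads 0.0 kcal/mol; they first bind to a complex 7.0 kcal/mol below them, and from that complex the barriers here are counted. 7.0 kcal/mol at M06-2X/def2-TZVP, 8.6 kcal/mol at ωB97M-V/def2-TZVP: this step's barrier moves by +1.6 kcal/mol between the two. That move has a median of +2.3 kcal/mol in its class (155 steps computed alike) and runs from +1.7 kcal/mol to +2.9 kcal/mol in eight of ten: this step lies under the lower end of that span. For a next step of this class computed alike: add the class's median to the barrier at M06-2X/def2-TZVP and allow for 0.6 kcal/mol: in eight of ten or more of these steps the sum lay that near the barrier at ωB97M-V/def2-TZVP. For this step the sum is 9.3 kcal/mol and the barrier at ωB97M-V/def2-TZVP 8.6 kcal/mol: 0.7 kcal/mol apart, outside the allowance; with nothing added the two barriers lie 1.6 kcal/mol apart; this step is one of the 155 steps counted.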